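`C[c:4]1[n:10][n:11][cH:9][n:2][n:7]1.[CH2:1]=[CH2:8]>>C[C@@:4]12[N:10]=[N:11][C@@H:9]([N:2]=[N:7]1)[CH2:8][CH2:1]2`

`C[c:4]1[n:10][n:11][cH:9][n:2][n:7]1.CO[CH:1]=[CH2:8]>>CO[C@H:1]1[C@:4]2(C)[N:10]=[N:11][C@@H:9]([N:2]=[N:7]2)[CH2:8]1`

The two reactions drawn here belong to one class: read from left to right, each is a Diels-Alder reaction of an azine with an alkene or allene.

Common to the hydrogen member and the methoxy member is the azine: a six-membered ring of four nitrogen atoms and two carbon atoms, running C4, N10, N11, C9, N2, N7. C4 carries a methyl group and C9 a hydrogen. Its partner in each case is an alkene with the double bond C1-C8: ethene in the hydrogen member, methyl vinyl ether in the methoxy member. In both reactions C4-C1 forms and C9-C8 forms, and no bond breaks as drawn. Within the azine ring, C4-N7, N2-C9, C4-N10 and N11-C9 each drops to a single bond, while N7-N2 and N10-N11 each rises to a double bond. C1-C8 drops to a single bond. The one group that differs stands on C1: a hydrogen in the hydrogen member, a methoxy group, attached through its oxygen, in the methoxy member. C1 is itself a reacting atom, one that gains a bond to C4. Each product is bicyclic, with C4 and C9 as bridgeheads joined by three two-atom bridges: N10-N11, N7-N2 and C1-C8. In the methoxy member's product the methoxy group stands on the carbon bridge, on the atom bonded to C4.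

The barriers are given at B3LYP-D3(BJ)/def2-SVP, in the gas phase, all of them; gaps of 1.0 kcal/mol or less are left uncalled; for either member a barrier is the height above the separated molecules; both kinds of energy rest on the geometries computed at B3LYP-D3(BJ)/def2-SVP, and the harmonic frequencies are computed there too; a free energy here means 298.15 K and an ideal gas at 1 atm for every molecule; two freely moving molecules have become one body at the saddle point, which trades translation and rotation for vibration, and the free energy counts this trade where the electronic energy does not.

In electronic energy the calculation gives 8.6 kcal/mol for the hydrogen member and 9.7 kcal/mol for the methoxy member; the gap is 1.1 kcal/mol, and the lower barrier is the hydrogen member's.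

The hydrogen member's barrier stands at 24.1 kcal/mol and the methoxy member's at 26.2 kcal/mol in free energy, a gap of 2.1 kcal/mol with the hydrogen member as the lower.

The change from electronic energy to free energy moves the hydrogen member's barrier by +15.5 kcal/mol and the methoxy member's by +16.5 kcal/mol; the gap, the methoxy member's barrier less the hydrogen member's, goes from +1.1 kcal/mol to +2.1 kcal/mol: a move of 1.0 kcal/mol.

For the 319 pairs counted in this class, which 277 reactions make up, the same change of the kind of energy moves a barrier by 15.9 kcal/mol in the median and a pair's gap by 0.6 kcal/mol, sizes without sign; eight of ten gaps move by 1.1 kcal/mol or less; of the 193 pairs with a called gap in electronic energy the order is the same in free energy for 157, the other way round for none and too close to call for 36; this pair is one of those counted.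

If a further pair of this class is in question, the gap in free energy is usually found within 1.1 kcal/mol of the gap in electronic energy; against a gap's 0.6 kcal/mol, a barrier's own median move is 15.9 kcal/mol: twice as much or more; none of these numbers says how accurate the harmonic treatment is.

With 1.0 kcal/mol, the move of this pair's gap lies within the allowance of 1.1 kcal/mol; and the order stands: the lower barrier is the hydrogen member's in electronic energy and in free energy.

How often such an estimate holds was counted on some computed cases of the class; for further cases it may hold less often.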